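`N#C[C:6]#[N+:7][O-:1].CO/[CH:3]=[CH:4]/C#N`

I start with the ring of five reacting atoms at the saddle point: O1, N7, C6, C4, C3. I trace it once round. O1 is bonded to N7, N7 to C6, and C4 to C3. Two gaps are left open between the partners.

The three-atom partner is `N#C[C:6]#[N+:7][O-:1]`. It carries a cyano group on C6, a formal positive charge on N7 and a formal negative charge on O1. The two-atom partner is `CO/[CH:3]=[CH:4]/C#N`. C3 bears the methoxy group, C4 bears a cyano group.

Now the bonds. C6-C4 forms. O1-C3 forms. C6-N7 drops to a double bond. C4-C3 drops to a single bond. That gives `CO[C@H:3]1[O:1][N:7]=[C:6](C#N)[C@@H:4]1C#N`, a heterocycle with the methoxy group next to the ring oxygen.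

The step is clear to me. The open matter is the height of the saddle point. Before any energy I fix the convention: energies are given in electronic energy at B3LYP-D3(BJ)/def2-SVP in the gas phase, unless something else is named, and a barrier is counted from the separated molecules. All geometries, saddle point and minima alike, come from that optimisation, and every other level is a single point on them.

How high is the barrier at the geometry's own level? What do the other levels give for it? I take the whole series at once: the barrier in electronic energy above the separated molecules in the gas phase, always with the saddle point and the minima on both sides as optimised at B3LYP-D3(BJ)/def2-SVP, comes to 10.9 kcal/mol at B3LYP-D3(BJ)/def2-SVP, 16.8 kcal/mol at B3LYP/def2-SVP, 9.0 kcal/mol at B3LYP-D3(BJ)/6-31G(d), 12.5 kcal/mol at B3LYP-D3(BJ)/def2-TZVP, 11.5 kcal/mol at PBE0-D3(BJ)/def2-SVP and 14.8 kcal/mol at ωB97X-D/6-311+G(d,p).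

Next, the other side of the step. What does ring closure give back? At the geometry's own level I find a reaction energy of -34.1 kcal/mol in electronic energy between the separate, relaxed molecules of the two sides at B3LYP-D3(BJ)/def2-SVP in the gas phase. The calculation with the triple-zeta basis set has a reaction energy of -31.2 kcal/mol in electronic energy between the separate, relaxed molecules of the two sides at B3LYP-D3(BJ)/def2-TZVP//B3LYP-D3(BJ)/def2-SVP in the gas phase.

Now the shifts of the barrier, level by level, in the same order. Start with the level that omits the dispersion term: in electronic energy in the gas phase, the change from B3LYP-D3(BJ)/def2-SVP to B3LYP/def2-SVP//B3LYP-D3(BJ)/def2-SVP raises the barrier, counted from the separated molecules, by 5.9 kcal/mol. Then the two other basis sets. For one, in electronic energy in the gas phase, the change from B3LYP-D3(BJ)/def2-SVP to B3LYP-D3(BJ)/6-31G(d)//B3LYP-D3(BJ)/def2-SVP lowers the barrier, counted from the separated molecules, by 1.9 kcal/mol. For the other, in electronic energy in the gas phase, the change from B3LYP-D3(BJ)/def2-SVP to B3LYP-D3(BJ)/def2-TZVP//B3LYP-D3(BJ)/def2-SVP raises the barrier, counted from the separated molecules, by 1.6 kcal/mol. Two levels remain. I take them in turn: in electronic energy in the gas phase, the change from B3LYP-D3(BJ)/def2-SVP to PBE0-D3(BJ)/def2-SVP//B3LYP-D3(BJ)/def2-SVP moves the barrier, counted from the separated molecules, by 0.6 kcal/mol, which counts as about the same. And at the end of the series, in electronic energy in the gas phase, the change from B3LYP-D3(BJ)/def2-SVP to ωB97X-D/6-311+G(d,p)//B3LYP-D3(BJ)/def2-SVP raises the barrier, counted from the separated molecules, by 3.9 kcal/mol. Outside that comparison, ωB97M-V/def2-TZVP, which benchmarks usually find more accurate, gives this step a reaction energy of -45.9 kcal/mol on the same geometries. ωB97M-V/def2-TZVP also gives this step a barrier of 14.0 kcal/mol, though there it is not clearly the better level.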